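Two carbon-carbon bonds have to be made between `CC/[CH:8]=[N+:1](/C)[CH2-:5]` and `C/[CH:6]=[CH:7]/OC(F)(F)F`, one at C8 and one at C5, and each ends on an alkene carbon, C6 or C7. C8-N1 and C7-C6 each drop to a single bond in the same step. As drawn, C8 carries the ethyl group, N1 a methyl group, and C5 is the methylene end; C6 carries a methyl group and C7 the trifluoromethoxy group. Whichever way the two molecules meet, the product holds a ring of five atoms.

Two pairings are open. Path 3, drawn as `CC/[CH:8]=[N+:1](/C)[CH2-:5].C/[CH:6]=[CH:7]/OC(F)(F)F>>CC[C@H:8]1[N:1](C)[CH2:5][C@H:6](C)[C@H:7]1OC(F)(F)F`, makes C8-C7 and C5-C6, and path 4 makes the same two bonds. Path 2, drawn as `CC/[CH:8]=[N+:1](/C)[CH2-:5].C/[CH:6]=[CH:7]/OC(F)(F)F>>CC[C@@H:8]1[N:1](C)[CH2:5][C@@H:7](OC(F)(F)F)[C@@H:6]1C`, makes C8-C6 and C5-C7, and path 1 makes this pair as well. Where the bonds are the same, a name separates the paths, with the methyl group at C6 as the reference group: path 3 and path 1 are endo, path 4 and path 2 are exo. Charges are IAO charges and bond orders are Wiberg bond orders in the IAO basis, at B3LYP-D3(BJ)/def2-SVP. Three questions stand open. What barrier does each of the four paths show? Does any path stand apart from the others? Which of the two new bonds has come further on each path?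

The transition state is early in all four paths. Starting with the pairing of path 3, C5-C6 at the transition state of path 3, 2.44 Å, is shorter than C8-C7, 2.54 Å. In the other pairing, C5-C7 at the transition state of path 2, 2.40 Å, is shorter than C8-C6, 2.57 Å. The optimised structure of the remaining endo path has lengths of 2.45 Å for C8-C6 and 2.48 Å for C5-C7 at the transition state of path 1. Back in the pairing of path 3, C5-C6 at the transition state of path 4, 2.54 Å, is longer than C8-C7, 2.41 Å.

The energies come next: what follows is electronic energy at ωB97M-V/def2-TZVP on geometries from B3LYP-D3(BJ)/def2-SVP in the gas phase, with each barrier counted from the separated molecules, wherever nothing else is named. The calculation comes to a 3.3 kcal/mol barrier in electronic energy above the separated molecules at ωB97M-V/def2-TZVP//B3LYP-D3(BJ)/def2-SVP in the gas phase on path 3. Path 2 has a 2.4 kcal/mol barrier in electronic energy above the separated molecules at ωB97M-V/def2-TZVP//B3LYP-D3(BJ)/def2-SVP in the gas phase on path 2. Path 1 has a 1.6 kcal/mol barrier in electronic energy above the separated molecules at ωB97M-V/def2-TZVP//B3LYP-D3(BJ)/def2-SVP in the gas phase on path 1. Path 4 has a 0.7 kcal/mol barrier in electronic energy above the separated molecules at ωB97M-V/def2-TZVP//B3LYP-D3(BJ)/def2-SVP in the gas phase on path 4.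

Set path 1 and path 4 side by side: the one is endo and makes C8-C6, the other is exo and makes C8-C7. Between these two, the barrier in electronic energy above the separated molecules at ωB97M-V/def2-TZVP//B3LYP-D3(BJ)/def2-SVP in the gas phase of path 1 and that of path 4 lie 0.9 kcal/mol apart, which counts as about the same. Path 4 and path 1 lie too close to name a winner.

Path 1 shares its endo name with path 3, and the barrier in electronic energy above the separated molecules at ωB97M-V/def2-TZVP//B3LYP-D3(BJ)/def2-SVP in the gas phase on path 3, 3.3 kcal/mol, is higher than that on path 1, 1.6 kcal/mol. Path 4 shares its exo name with path 2, and the barrier in electronic energy above the separated molecules at ωB97M-V/def2-TZVP//B3LYP-D3(BJ)/def2-SVP in the gas phase on path 4, 0.7 kcal/mol, is lower than that on path 2, 2.4 kcal/mol. Path 4 also shares its two new bonds with path 3: going from path 4 to path 3 raises the barrier in electronic energy above the separated molecules at ωB97M-V/def2-TZVP//B3LYP-D3(BJ)/def2-SVP in the gas phase by 2.6 kcal/mol, from 0.7 kcal/mol to 3.3 kcal/mol. Over the four paths the calculation shows a range of 2.6 kcal/mol between the lowest and the highest value of the barrier in electronic energy above the separated molecules at ωB97M-V/def2-TZVP//B3LYP-D3(BJ)/def2-SVP in the gas phase in the series.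

The distances differ from path to path, and the question of progress remains. Where C8 meets C7, C5-C6 and C8-C7 are about equally far along at the transition state of path 3, and C8-C7 and C5-C6 are about equally far along at the transition state of path 4. Where C8 meets C6, at the transition state of path 2, C5-C7 and C8-C6 are about equally far along, and C8-C6 and C5-C7 are about equally far along at the transition state of path 1.

Beyond its transition state, each path ends at its own ring. Path 3 ends at `CC[C@@H]1[C@H](OC(F)(F)F)[C@@H](C)CN1C`, with a reaction energy on path 3 of -74.0 kcal/mol in electronic energy between the separate, relaxed molecules of the two sides at ωB97M-V/def2-TZVP//B3LYP-D3(BJ)/def2-SVP in the gas phase. Path 2 ends at `CC[C@H]1[C@@H](C)[C@H](OC(F)(F)F)CN1C`, with a reaction energy on path 2 of -73.3 kcal/mol in electronic energy between the separate, relaxed molecules of the two sides at ωB97M-V/def2-TZVP//B3LYP-D3(BJ)/def2-SVP in the gas phase. Path 1 ends at `CC[C@H]1[C@H](C)[C@@H](OC(F)(F)F)CN1C`, with a reaction energy on path 1 of -72.0 kcal/mol in electronic energy between the separate, relaxed molecules of the two sides at ωB97M-V/def2-TZVP//B3LYP-D3(BJ)/def2-SVP in the gas phase. Path 4 ends at `CC[C@H]1[C@H](OC(F)(F)F)[C@@H](C)CN1C`, with a reaction energy on path 4 of -74.9 kcal/mol in electronic energy between the separate, relaxed molecules of the two sides at ωB97M-V/def2-TZVP//B3LYP-D3(BJ)/def2-SVP in the gas phase.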